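`C[n:1]1[n:5][n:7][c:2](-c2ccccc2[N+](=O)[O-])[n:6]1>>C[N-:1][N+:6]#[C:2]c1ccccc1[N+](=O)[O-].[N:5]#[N:7]`

`C[n:1]1[n:5][n:7][c:2](-c2ccccc2-c2ccccc2)[n:6]1>>C[N-:1][N+:6]#[C:2]c1ccccc1-c1ccccc1.[N:5]#[N:7]`

The two reactions shown share their class: either one, taken from left to right as drawn, is a loss of dinitrogen from a 2-substituted tetrazole to a nitrile imine.

One group separates the two structures: the nitro member carries a nitro group where the phenyl member carries a phenyl group. On the left-hand side of each reaction stands a single molecule, a tetrazole whose five-membered ring runs through N1, N5, N7, C2 and N6, with a methyl group on N1 and a substituted benzene ring on C2. On the right-hand side stand two molecules: dinitrogen, made of N5 and N7, and an open-chain nitrile imine in which N1 is joined to N6 and N6 to C2.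

The same bonds change in both reactions. C2-N7 and N1-N5 are gone on the right-hand side, and the five-membered ring is open. No pair of atoms is newly bonded. C2-N6 is drawn as a triple bond on the right-hand side, as is N5-N7. The nitrile imine also bears formal charges, negative on N1 and positive on N6.

The changed group stands on the benzene ring, on the ring carbon adjacent to the one attached to C2. It sits on no atom whose bonds change and next to none: two ring carbons lie between it and C2. It holds this place on both sides of each reaction, joined to the ring through its nitrogen in the nitro member and through a carbon in the phenyl member.

Two reaction energies within 1.0 kcal/mol of each other are too close to call; otherwise the more negative one is named as the lower; what is compared throughout is the electronic reaction energy in the gas phase; at neither level is a structure relaxed again: reactants and products stand as optimised at B3LYP-D3(BJ)/def2-SVP; a reaction energy is, for both members, the difference between the separate, relaxed molecules of the two sides, left-hand side subtracted from right-hand side.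

At B3LYP-D3(BJ)/def2-SVP the reaction energy of the nitro member is 20.6 kcal/mol and that of the phenyl member 23.1 kcal/mol; the two differ by 2.5 kcal/mol, with the nitro member the lower.

The nitro member has a reaction energy of 25.1 kcal/mol at ωB97M-V/def2-TZVP, the phenyl member one of 24.5 kcal/mol; with a difference of 0.6 kcal/mol no lower member is named.

Run the phenyl member's reaction forwards and the nitro member's backwards, on paper: the energy of that exchange is the phenyl member's reaction energy less the nitro member's.

Putting ωB97M-V/def2-TZVP in place of B3LYP-D3(BJ)/def2-SVP shifts the nitro member's reaction energy by +4.5 kcal/mol and the phenyl member's by +1.4 kcal/mol; with its sign, the difference is +2.5 kcal/mol before and -0.6 kcal/mol after the change, 3.1 kcal/mol apart.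

The count for this class covers 46 pairs built from 46 reactions: a reaction energy shifts by 0.7 kcal/mol in the median, a difference by 0.6 kcal/mol (sizes only); eight in ten differences change by 1.1 kcal/mol at most; for the 29 pairs that can be ranked at B3LYP-D3(BJ)/def2-SVP, the ranking at ωB97M-V/def2-TZVP is the same in 23, reversed in none and too close to call in 6; this pair was itself counted.

On a further pair from this class, the difference at B3LYP-D3(BJ)/def2-SVP is kept as the estimate at ωB97M-V/def2-TZVP, with 1.1 kcal/mol either way covering eight cases out of ten; of the 29 ranked pairs the ranking survives in 23; one reaction energy alone shifts by 0.7 kcal/mol in the median, more than the 0.6 kcal/mol of a difference but short of double; the counts compare one setting with the other and give no verdict on either level.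

Carried over unchanged, this pair's difference would be off by 3.1 kcal/mol, outside the 1.1 kcal/mol allowed; and a ranking is possible at B3LYP-D3(BJ)/def2-SVP (the nitro member lower) but not at ωB97M-V/def2-TZVP.

How often such an estimate holds was counted on some computed cases of the class; for further cases it may hold less often.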